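`C[C:6](C)(/[CH:9]=[CH:2]/c1cccc(Cl)c1)[O:4][C:5]#[N:8]`

How high is the barrier for this step, and how far does the number differ from one level of theory to another?

Let us go slowly, and begin with the ring in which the bonds change: at the saddle point the reacting atoms form a ring of six atoms, namely C6, O4, C5, N8, C2 and C9. Here is the reaction as drawn: `C[C:6](C)(/[CH:9]=[CH:2]/c1cccc(Cl)c1)[O:4][C:5]#[N:8]>>C[C:6](C)=[CH:9][C@H:2](c1cccc(Cl)c1)[N:8]=[C:5]=[O:4]`. On the left, O4 links C5 to C6, and C5 is triple-bonded to N8. C6 carries two methyl groups and is joined to C9. C9 is double-bonded to C2, and C2 bears the chlorophenyl group. Read across to the right, and you can see what must change. N8-C2 forms and O4-C6 breaks. C5-O4 rises to a double bond, and so does C6-C9. C9-C2 drops to a single bond, and N8-C5 goes from a triple to a double bond.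

The step drawn here, read from left to right, is a [3,3]-sigmatropic rearrangement of an allylic cyanate or thiocyanate to an isocyanate or isothiocyanate.

The saddle point and the minima on both sides were optimised at B3LYP-D3(BJ)/def2-SVP, and every other level here is a single point on those geometries. So we have three questions. How high is the barrier at the level of the geometries? What do the two single points give? And what happens to the reaction energy?

Before any number, one convention: what follows is electronic energy at B3LYP-D3(BJ)/def2-SVP in the gas phase, with each barrier counted from the reactant at its lowest located minimum, wherever nothing else is named. The calculation finds a barrier that comes to 9.1 kcal/mol above the reactant at its lowest located minimum, in electronic energy at B3LYP-D3(BJ)/def2-SVP in the gas phase. The first single point brings a barrier that comes to 15.2 kcal/mol above the reactant at its lowest located minimum, in electronic energy at ωB97M-V/def2-TZVP//B3LYP-D3(BJ)/def2-SVP in the gas phase. The second brings a barrier that comes to 14.3 kcal/mol above the reactant at its lowest located minimum, in electronic energy at ωB97X-D/def2-TZVP//B3LYP-D3(BJ)/def2-SVP in the gas phase.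

Now the reaction energies, taken in the same order. For the level of the geometries, the step has a -24.5 kcal/mol reaction energy between the reactant and the product, each at its lowest located minimum, in electronic energy at B3LYP-D3(BJ)/def2-SVP in the gas phase. Next comes a -20.9 kcal/mol reaction energy between the reactant and the product, each at its lowest located minimum, in electronic energy at ωB97M-V/def2-TZVP//B3LYP-D3(BJ)/def2-SVP in the gas phase. The third entry is a -24.1 kcal/mol reaction energy between the reactant and the product, each at its lowest located minimum, in electronic energy at ωB97X-D/def2-TZVP//B3LYP-D3(BJ)/def2-SVP in the gas phase.

Back to the barrier, then, for your second question: how far apart do the levels stand? Set against B3LYP-D3(BJ)/def2-SVP, ωB97M-V/def2-TZVP//B3LYP-D3(BJ)/def2-SVP raises the barrier, counted from the reactant at its lowest located minimum, by 6.1 kcal/mol; both barriers are in electronic energy in the gas phase. And for the remaining level? Set against B3LYP-D3(BJ)/def2-SVP, ωB97X-D/def2-TZVP//B3LYP-D3(BJ)/def2-SVP raises the barrier, counted from the reactant at its lowest located minimum, by 5.2 kcal/mol; both barriers are in electronic energy in the gas phase.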